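`C[SiH2:7][CH2:1]/[CH:6]=[CH:3]/c1ccc(F)cc1>>C[SiH2:7][C@H:3](c1ccc(F)cc1)[CH:6]=[CH2:1]`

`C[SiH2:7][CH2:1]/[CH:6]=[CH:3]/c1cccc(C#N)c1>>C[SiH2:7][C@H:3](c1cccc(C#N)c1)[CH:6]=[CH2:1]`

As drawn, from left to right, either reaction is a 1,3-silyl shift of an allylsilane. The single change between the two structures is the aryl group on C3: a fluorine-bearing ring in the 4-fluorophenyl member and a cyano-bearing ring in the 3-cyanophenyl member. In the 4-fluorophenyl member, the fluorine stands para to the ring carbon bonded to C3; in the 3-cyanophenyl member, the cyano group stands meta to that carbon. Everything else in the two reactants is the same. Each reactant has a three-carbon chain of C1, C6 and C3. C1 is a methylene carbon bonded to the silicon Si7, which also bears a methyl group and two hydrogens. C6 and C3 are joined by a double bond. In both reactions, the Si7-C3 bond forms and the Si7-C1 bond breaks; C6-C3 drops to a single bond and C1-C6 rises to a double bond. The changed group is therefore bonded directly to a reacting atom, the carbon that gains the bond to silicon. Each product has Si7 on C3, which also carries the aryl ring, one hydrogen and a terminal vinyl group made up of C6 and C1. C3 is a stereocentre in both products.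

Either member's barrier starts from the reactant at its lowest located minimum; each structure is the one optimised at B3LYP-D3(BJ)/def2-SVP, whatever the level of its energy; gaps of 1.0 kcal/mol or less are left uncalled; the barriers are told in electronic energy, in the gas phase. The barriers at B3LYP-D3(BJ)/def2-SVP are 47.9 kcal/mol for the 4-fluorophenyl member and 46.8 kcal/mol for the 3-cyanophenyl member, a gap of 1.1 kcal/mol with the 3-cyanophenyl member as the lower. The 4-fluorophenyl member's barrier stands at 46.6 kcal/mol and the 3-cyanophenyl member's at 45.6 kcal/mol at B3LYP-D3(BJ)/def2-TZVP: 1.0 kcal/mol apart, and so too close to call. The change from B3LYP-D3(BJ)/def2-SVP to B3LYP-D3(BJ)/def2-TZVP moves the 4-fluorophenyl member's barrier by -1.3 kcal/mol and the 3-cyanophenyl member's by -1.2 kcal/mol; the gap, the 3-cyanophenyl member's barrier less the 4-fluorophenyl member's, goes from -1.1 kcal/mol to -1.0 kcal/mol: a move of 0.1 kcal/mol. Across 245 counted pairs of 186 reactions in this class, 1.3 kcal/mol is the median size of a barrier's move and 0.1 kcal/mol that of a gap's; eight of ten gaps move by 0.4 kcal/mol or less; counted over the 158 pairs whose gap is called at B3LYP-D3(BJ)/def2-SVP: the same order at B3LYP-D3(BJ)/def2-TZVP in 149, the other order in none, too close to call in 9; this pair is one of those counted. If a further pair of this class is in question, the gap at B3LYP-D3(BJ)/def2-TZVP is estimated as the gap at B3LYP-D3(BJ)/def2-SVP, plus or minus 0.4 kcal/mol in eight cases of ten; a single barrier is another matter: its median move, 1.3 kcal/mol, is at least twice the gap's, 0.1 kcal/mol; the 0.4 kcal/mol comes from the spread of the gaps' moves and holds nothing of the error of either level. This pair's own move of the gap, 0.1 kcal/mol, lies within the 0.4 kcal/mol of eight in ten; the 3-cyanophenyl member has the lower barrier at B3LYP-D3(BJ)/def2-SVP; at B3LYP-D3(BJ)/def2-TZVP the two are too close to call.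

How often such an estimate holds was counted on some computed cases of the class; for further cases it may hold less often.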